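The drawing in front of me is `COC(C[CH2:2][N+:3]#[C-:8])OC>>COC(C[CH2:2][C:8]#[N:3])OC`. Read the reactant from the acetal end. One carbon carries two methoxy groups and a single hydrogen, so this end of the molecule is a dimethyl acetal. From that carbon a chain of two methylene groups runs toward the reacting end, and the methylene at the far end of the chain is C2. C2 bears two hydrogens, and its two other bonds go to the neighbouring methylene and to N3. N3 carries a formal plus charge and is joined by a triple bond to C8, the terminal carbon, which carries a formal minus charge and has nothing else on it. So the working end is an isocyanide on a primary carbon. The methoxy oxygens stand on the acetal carbon, and that carbon is two bonds away from C2.

Now the product side. The acetal and the two methylene groups are drawn unchanged, and C2 now carries C8 where it carried N3. C8 and N3 are still joined by a triple bond, but N3 is now the terminal atom, and the formal charges are gone. An isocyanide has become a nitrile with the same atoms in the same count, so nothing enters and nothing leaves. The drawing asks for two bond changes at one carbon: C2-C8 forms and C2-N3 breaks. C8 and N3 are bonded neighbours on both sides of the arrow, so C2 passes from one end of that triple bond to the other. How high is the barrier for that swap?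

No structure was relaxed in a solvent: each number there rests on single points at the gas-phase geometries and is set against the gas phase; energies are electronic, at B3LYP-D3(BJ)/def2-SVP, the barrier counted from the minimum at the reactant end of the path; 0.5 kcal/mol or less counts as about the same. The calculation arrives at a barrier of 43.1 kcal/mol in the gas phase for this rearrangement. For acetonitrile, the conductor-like model raises the barrier by 0.6 kcal/mol; SMD leaves it unchanged to the tenth of a kcal/mol: the second counts as about the same as in the gas phase. For toluene, the conductor-like model raises the barrier by 0.3 kcal/mol; SMD leaves it unchanged to the tenth of a kcal/mol: both count as about the same as in the gas phase. Between the two solvents in the conductor-like model the barrier differs by 0.3 kcal/mol, which counts as about the same. Charges are IAO charges. The labelled atoms are C2, the methylene carbon of the chain, with N3 and C8, the nitrogen and the terminal carbon of the isocyanide group: C2-C8 forms and C2-N3 breaks. The labelled atoms bear about as much charge, whatever its sign, at the transition state as at the reactant end of the path. In every 100 steps computed alike whose labelled atoms bear about as much charge, signs aside, at the transition state, acetonitrile in the conductor-like model lowers the barrier in 48, raises it in 17 and leaves it about the same in 35: this step belongs to the 17 with the higher barrier; in SMD acetonitrile leaves this step's barrier about the same.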